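Let us start with what the forecaster could see, and what it could not. It had the two drawn structures, `CNC(=O)[CH:6]1[O:3][NH:4]1` on the left and `CN/C([O-])=[CH:6]\[NH+:4]=[O:3]` on the right, the bonds that change, and the method. It had no energy, no length and no bond order. On the board we see a ring of three atoms, C6, O3 and N4, with a methyl amide group hanging on C6. On the product side the ring is open. C6-O3 breaks. N4 keeps both of its neighbours, carries a formal positive charge, and the amide oxygen carries the formal negative one.

Now the reasoning. The forecaster reasoned that opening the small ring and the new conjugation with the amide carbonyl group would bring the barrier down. It thought that the amide group would take up the negative charge growing on C6. Against that, the forecaster argued that cleaving a polar single bond with nothing around the molecule would separate charge at a cost. It expected the amide assistance to decide the balance, and it guessed the barrier from that. For the geometry, the forecaster pictured the breaking bond stretched well beyond its ring value, with the carbon expected to flatten. On the position of the saddle point, the forecaster judged that the product would lie only mildly below the reactant, so the transition state should be central.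

We turn to the calculation, geometry ahead of energy. The optimised ring has C6-O3 measuring 1.40 Å at the reactant end of the path, and the saddle point, which carries a single imaginary frequency of 852i cm-1, has C6-O3 measuring 1.99 Å at the transition state. For that stretched distance, the forecast of 2.05 Å for C6-O3 came out 0.06 Å too long, which counts as a hit.

How high is the climb? A word on conventions comes before it: the level is M06-2X/def2-TZVP//B3LYP-D3(BJ)/def2-SVP in the gas phase and the energies are given in electronic energy, unless something else is named; a barrier is counted from the minimum at the reactant end of the path. Opening the ring costs a 50.8 kcal/mol barrier in electronic energy above the minimum at the reactant end of the path at M06-2X/def2-TZVP//B3LYP-D3(BJ)/def2-SVP in the gas phase. The blind forecast of 28.0 kcal/mol for the barrier in electronic energy above the minimum at the reactant end of the path at M06-2X/def2-TZVP//B3LYP-D3(BJ)/def2-SVP in the gas phase came out 22.8 kcal/mol too low. Across the whole step we find a reaction energy of -7.9 kcal/mol in electronic energy between the minima at the two ends of the path at M06-2X/def2-TZVP//B3LYP-D3(BJ)/def2-SVP in the gas phase.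

What do the electrons do on the way? Again a convention: the bond orders are of Wiberg's kind, in the IAO basis and the charges are IAO charges, at B3LYP-D3(BJ)/def2-SVP. At the saddle point we read C6-O3 with a bond order of 0.45 at the transition state, beside N4-O3 with a bond order of 1.03 and C6-N4 with a bond order of 1.36. The oxygen goes from -0.33 e on O3 at the reactant end of the path to -0.50 e on O3 at the transition state. The carbon goes from 0.14 e on C6 at the reactant end of the path to 0.13 e on C6 at the transition state. As to the course of the path, the path has a single stage.

Where along that path does the saddle point sit? Counted by bond order, C6-O3 has covered 83% of the way to its product bond order at the transition state. On this question of position, the blind forecast that the transition state would be central does not hold: the saddle point is late.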